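Take the step as drawn: `c1c(CNC(=O)c2c(nc3ccc(Cl)cn32)CC)ccc(N2[C@@H]3C[C@H](C2)[N:4](C3)CC2CCCCC2)c1.[CH3:8][Cl:2]>>CCc1nc2ccc(Cl)cn2c1C(=O)NCc1ccc(N2C[C@H]3C[C@@H]2C[N@+:4]3(CC2CCCCC2)[CH3:8])cc1.[Cl-:2]`. What sits on the reacting atoms? N4 is a ring nitrogen of a bridged bicycle, and it bears three carbons: two ring carbons and the methylene of the cyclohexylmethyl group. The other ring nitrogen of that bicycle bears the benzene ring. C8 is the methyl carbon of the chloromethane, with three hydrogens and Cl2 on it. In the product N4 carries four carbons and a formal positive charge, and Cl2 stands apart as chloride. N4-C8 forms and C8-Cl2 breaks. As drawn, the step is a halide displacement at carbon by a tertiary amine.

What has to be known before anyone quotes one barrier for this saddle point? Which kind of energy is meant? From which zero is it counted? How far apart do the answers lie?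

Any number needs its terms stated first: the measure is gas-phase electronic energy, from the separated molecules, unless said otherwise. The source of both geometries and energies is the neural network potential OrbMol v2. On those terms the saddle point has a 24.6 kcal/mol barrier above the separate molecules, in electronic energy. The path began from a single starting conformer.

Is electronic energy enough for a sceptic? The thermal terms are the next thing to ask for, and here the calculation goes as far as free energy with a treatment of the low modes. That treatment counts each vibration as something between an oscillator and a free rotor, closer to the rotor the softer the vibration. The barrier measured from the separate molecules grows by 13.2 kcal/mol once free energy (1 atm, 298 K, low modes after Grimme) takes the place of electronic energy. The free-energy figure is a 37.8 kcal/mol barrier above the isolated molecules, in free energy.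

Then the other question: must the count run from the two molecules apart? The minimum formed by the two partners offers a second zero. How far apart do the two zeros lie? The electronic barrier is 3.2 kcal/mol higher from the complex of both partners than from the separate molecules. The saddle point then carries a 27.8 kcal/mol barrier above the two partners' complex, in electronic energy. Beside it stands a 31.0 kcal/mol barrier above the complex of both partners, in free energy. The potential aims to copy ωB97M-V in def2-TZVPD.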